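Begin at the reactant end of the path, before any bond has started to change. You have two separate molecules in front of you, and the whole step reads `c1ccc([C:8]([CH:7]=[C:10]=[O:6])=[O:2])cc1.CC(=O)OC[CH:4]=[O:5]>>CC(=O)OC[C@@H:4]1[O:2][C:8](c2ccccc2)=[CH:7][C:10](=[O:6])[O:5]1`. As drawn, from left to right, this step is a [4+2] cycloaddition of an alpha-oxoketene with a carbonyl compound to a 1,3-dioxin-4-one.

What are you looking at on the left of the arrow? The alpha-oxoketene is `[O:6]=[C:10]=[CH:7][C:8](=[O:2])c1ccccc1`. Walk along it from the phenyl ring: the ring is joined to the carbonyl carbon C8, and C8 carries O2 by a double bond. A single bond joins C8 to C7. C7 bears one hydrogen and a double bond to C10, and C10 carries O6 by a second double bond and has no other substituent. The carbonyl compound is `CC(=O)OC[CH:4]=[O:5]`, an aldehyde. Its carbon C4 carries O5 by a double bond and bears one hydrogen and a methylene group. The oxygen on that methylene group belongs to an acetate ester.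

Which bonds must change? Two new bonds are needed between the partners: O2-C4 forms, and C10-O5 forms. No bond breaks as drawn. Inside the old skeletons, C8-C7 rises to a double bond. O2-C8 drops to a single bond, C7-C10 drops to a single bond, and C4-O5 drops to a single bond. As drawn, O6 stands on C10 by a double bond on both sides of the arrow.

Where does that leave you? You arrive at `CC(=O)OC[C@H:4]1[O:5][C:10](=[O:6])[CH:7]=[C:8](c2ccccc2)[O:2]1`. Count round its ring: C4, O2, C8, C7, C10 and O5, six atoms.

And what do the reacting atoms bear in that product? C8 keeps its phenyl ring, and C7 keeps its one hydrogen. C10 keeps O6 and now has O5 as well. C4 keeps its hydrogen and its methylene group with the acetate ester, and it now bears the two ring oxygens O2 and O5. The phenyl ring and the acetate ester stay as drawn on both sides of the arrow.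

Energies are electronic, at B3LYP-D3(BJ)/def2-SVP in the gas phase, counted from the complex of the two partners; how far a bond has come means the share made of its change in Wiberg bond order between the path's two ends. This step's barrier is 6.2 kcal/mol and its reaction energy -22.8 kcal/mol. The saddle point has O2-C4 at 2.13 Å (bond order 0.20) and C10-O5 at 2.02 Å (bond order 0.25). At the saddle point the two forming bonds have come 23% of their way on the mean; its class, 91 steps computed alike, has a median of 24%, with eight of ten from 21% to 31%: this step lies inside that span. Of these steps the half with a reaction energy of -23.1 kcal/mol or under has its saddle points at a median of 23%, the other half at 27%: in this class the bonds have come less far at the saddle points of the more downhill steps; this step is of the less downhill half. Three classes computed alike, in the order of their median reaction energies, each with that median and with the median of how far the bonds have come at its saddle points: 74 steps of the kind an oxidation of a sulfide or thiophene at sulfur by a peracid: -41.7 kcal/mol, 26%; this step's own class, 91 steps: -23.1 kcal/mol, 24%; 128 steps of the kind a loss of carbon monoxide from a pyrrole-2,3-dione to an imidoylketene: +37.8 kcal/mol, 74%. Eight of ten or more of the steps of this step's class keep within 7 points of its median; allow for as much on a next step of the class; less far the more downhill that next step is. At the more reliable ωB97M-V/def2-TZVP the median reaction energy for the oxidation of a sulfide or thiophene at sulfur by a peracid would be about -52 kcal/mol in place of -41.7 kcal/mol. At ωB97M-V/def2-TZVP the median reaction energy for the loss of carbon monoxide from a pyrrole-2,3-dione to an imidoylketene would be about +29 kcal/mol in place of +37.8 kcal/mol.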